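Read from the structures as drawn, the step is `C/[N:5]=[CH:6]/[CH-:8][N+:7]#[C:1]c1ccccc1Cl>>C[n:5]1[cH:6][cH:8][n:7][c:1]1-c1ccccc1Cl`. As drawn, from left to right, this step is a ring closure of a C-imidoyl nitrile ylide to an imidazole. In the reactant, N5 carries a methyl group and is doubly bonded to C6, while C1 carries an ortho-chlorophenyl group and is triply bonded to N7. That aryl group is attached to C1 through the ring carbon adjacent to the chlorine-bearing carbon. C6 and C8 each bear one hydrogen, and C8 is joined to N7. The formal charges stand on neighbouring atoms: minus on C8, plus on N7. The five atoms N5, C6, C8, N7 and C1 make an open chain, with N5 and C1 as its ends. The bond that forms is C1-N5, and it closes a five-membered ring. C6-N5 drops to a single bond. C8-C6 rises to a double bond. C1-N7, a triple bond in the reactant, is a double bond in the product. The product bears no formal charge. Every barrier is taken from the reactant at its lowest located minimum; the structures are the gas-phase ones throughout, and a solvent model is laid on them in single-point calculations; barriers are told in electronic energy, at B3LYP-D3(BJ)/def2-SVP. The barrier of this step is 2.3 kcal/mol in the gas phase, 3.2 kcal/mol in a conductor-like polarizable continuum model of acetonitrile; that makes a shift of +0.9 kcal/mol. Taking the 64 counted steps of the class together, the median shift of the barrier is +0.9 kcal/mol; eight of ten lie between +0.4 kcal/mol and +1.3 kcal/mol; this step belongs to those counted and lies within that span. As for a further step of this class, add 0.9 kcal/mol to the value in the gas phase, and the result estimates that step's barrier in the conductor-like model of acetonitrile; the margin that goes with the estimate is 0.5 kcal/mol, the farthest that the span runs from its median; the margin takes up the spread of the shift: how near a continuum model comes to a real solvent is another matter; the margin of this class is larger than half of its median shift (0.5 kcal/mol against 0.9 kcal/mol): in eight of ten counted steps the barrier shifts the same way, by +0.4 kcal/mol at one end and +1.3 kcal/mol at the other. Put to this step, the rule gives 2.3 kcal/mol plus 0.9 kcal/mol, or 3.2 kcal/mol: to the tenth the barrier computed in the conductor-like model of acetonitrile; without the 0.9 kcal/mol of the rule the gap is 0.9 kcal/mol.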